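`CN(C)C(=O)C[C@@:5]1([F:2])[N:7]=[N:1]1`

How much does the barrier for this step differ when I change the level of theory?

Let us begin with the drawing and with C5, the atom that carries everything. C5 stands in a three-membered ring with N7 and N1, and those two nitrogens are joined by a double bond. C5 also bears F2 and a methylene group, and that methylene group leads on to the dimethylamide group. Here is the step as drawn: `CN(C)C(=O)C[C@@:5]1([F:2])[N:7]=[N:1]1>>CN(C)C(=O)C[C:5][F:2].[N:7]#[N:1]`. As drawn, from left to right, this step is a loss of dinitrogen from a diazirine to a carbene. In the drawing, C5-N7 and C5-N1 both break, and C5 keeps F2 and its side chain.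

The saddle point and the minima on both sides were optimised at B3LYP-D3(BJ)/def2-SVP, which makes it the geometry's own level. Every other level is a single point on those geometries: the structures stay as they are, and each level supplies its own energy. That leaves three things open. What does each change of level do to the barrier? How high is the barrier at each level? And what does each level give for the two sides of the step?

The setting, unless another is named: electronic energy, B3LYP-D3(BJ)/def2-SVP, the gas phase; a barrier is measured from the reactant at its lowest located minimum.

Take the shifts one level at a time. We begin with this one: set against B3LYP-D3(BJ)/def2-SVP, B3LYP/6-31G(d)//B3LYP-D3(BJ)/def2-SVP lowers the barrier, counted from the reactant at its lowest located minimum, by 2.6 kcal/mol, both in electronic energy in the gas phase. Next comes a pair of levels that share a functional and differ in basis set. For the first of the pair, set against B3LYP-D3(BJ)/def2-SVP, M06-2X/6-311+G(d,p)//B3LYP-D3(BJ)/def2-SVP raises the barrier, counted from the reactant at its lowest located minimum, by 4.0 kcal/mol, both in electronic energy in the gas phase. For the second, set against B3LYP-D3(BJ)/def2-SVP, M06-2X/def2-TZVP//B3LYP-D3(BJ)/def2-SVP raises the barrier, counted from the reactant at its lowest located minimum, by 2.9 kcal/mol, both in electronic energy in the gas phase. Two further levels remain, each with a functional of its own. With the first of these, set against B3LYP-D3(BJ)/def2-SVP, PBE0-D3(BJ)/def2-SVP//B3LYP-D3(BJ)/def2-SVP raises the barrier, counted from the reactant at its lowest located minimum, by 6.1 kcal/mol, both in electronic energy in the gas phase. With the second, set against B3LYP-D3(BJ)/def2-SVP, ωB97X-D/6-311+G(d,p)//B3LYP-D3(BJ)/def2-SVP raises the barrier, counted from the reactant at its lowest located minimum, by 3.1 kcal/mol, both in electronic energy in the gas phase.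

Now for the barriers themselves, in the same order of levels, with the geometry's own level at the head. With the saddle point and the minima on both sides kept as optimised at B3LYP-D3(BJ)/def2-SVP, the barrier in electronic energy above the reactant at its lowest located minimum in the gas phase comes to 36.0 kcal/mol at B3LYP-D3(BJ)/def2-SVP, 33.4 kcal/mol at B3LYP/6-31G(d), 40.0 kcal/mol at M06-2X/6-311+G(d,p), 38.9 kcal/mol at M06-2X/def2-TZVP, 42.1 kcal/mol at PBE0-D3(BJ)/def2-SVP and 39.1 kcal/mol at ωB97X-D/6-311+G(d,p).

That leaves the two sides of the step, and we start again from the geometry's own level. For the step as a whole, the calculation arrives at a reaction energy between the separate, relaxed molecules of the two sides, in electronic energy at B3LYP-D3(BJ)/def2-SVP in the gas phase that comes to 13.1 kcal/mol. Taking the levels in the same order, the step has a reaction energy between the separate, relaxed molecules of the two sides, in electronic energy at B3LYP/6-31G(d)//B3LYP-D3(BJ)/def2-SVP in the gas phase that comes to 9.7 kcal/mol, then a reaction energy between the separate, relaxed molecules of the two sides, in electronic energy at M06-2X/6-311+G(d,p)//B3LYP-D3(BJ)/def2-SVP in the gas phase that comes to 10.7 kcal/mol. The round goes on with a reaction energy between the separate, relaxed molecules of the two sides, in electronic energy at M06-2X/def2-TZVP//B3LYP-D3(BJ)/def2-SVP in the gas phase that comes to 9.8 kcal/mol, and then a reaction energy between the separate, relaxed molecules of the two sides, in electronic energy at PBE0-D3(BJ)/def2-SVP//B3LYP-D3(BJ)/def2-SVP in the gas phase that comes to 22.0 kcal/mol. The final entry is a reaction energy between the separate, relaxed molecules of the two sides, in electronic energy at ωB97X-D/6-311+G(d,p)//B3LYP-D3(BJ)/def2-SVP in the gas phase that comes to 10.5 kcal/mol.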